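Student: How high is the barrier of this step, and what is that number counted from?

Tutor: Start with the drawing: `CC(=O)O[C@@H:5]1[C:2](=O)[CH:4]=[C:1]1c1ccccc1>>CC(=O)O/[CH:5]=[C:1](\c1ccccc1)[CH:4]=[C:2]=O`. On the left, C5 carries the acetoxy group through its oxygen, along with one hydrogen. C1 carries the phenyl group, C2 is the ketone carbon, and C4 bears one hydrogen and stands double-bonded to C1. The reactant holds a four-membered ring. The step drawn here, read from left to right, is an electrocyclic ring opening of a cyclobutenone to a vinylketene. C2-C5 breaks. C2-C4 rises to a double bond, C1-C5 rises to a double bond, and C4-C1 drops to a single bond.

What would one expect from these structures? The forecaster reasoned that the acetoxy group on C5 would rotate outward, away from the ring interior. It reasoned that an oxygen donor turning inward would push electron density into the breaking bond. The forecaster judged the drawn product to be the outward one, and it expected this donor to lower the barrier below that of an unsubstituted cyclobutenone. The phenyl group on C1 should help too, by conjugating with the new double bond. For the reaction energy, opening the ring should pay something back, while forming a ketene from a conjugated ketone should cost energy. The forecaster reasoned that phenyl conjugation and the enol ester at C5 would bring the balance close to even, with the product slightly above the reactant.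

Now let us put figures on this. Unless something else is named, an energy here is an electronic energy at ωB97M-V/def2-TZVP on geometries from B3LYP-D3(BJ)/def2-SVP in the gas phase, and a barrier is counted from the reactant at its lowest located minimum. For this saddle point the calculation gives a barrier of 26.9 kcal/mol in electronic energy above the reactant at its lowest located minimum at ωB97M-V/def2-TZVP//B3LYP-D3(BJ)/def2-SVP in the gas phase. The blind forecast of 27.0 kcal/mol for the barrier in electronic energy above the reactant at its lowest located minimum at ωB97M-V/def2-TZVP//B3LYP-D3(BJ)/def2-SVP in the gas phase lies 0.1 kcal/mol over the calculated value and counts as a hit.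

What if the count starts where the path itself starts? That choice gives a barrier of 26.9 kcal/mol in electronic energy above the minimum at the reactant end of the path at ωB97M-V/def2-TZVP//B3LYP-D3(BJ)/def2-SVP in the gas phase.

Next, keep the structures and change the method. The barrier in electronic energy above the reactant at its lowest located minimum in the gas phase, always with the saddle point and the minima on both sides as optimised at B3LYP-D3(BJ)/def2-SVP, comes to 23.6 kcal/mol at B3LYP-D3(BJ)/def2-SVP, 26.1 kcal/mol at M06-2X/6-311+G(d,p), 27.8 kcal/mol at ωB97X-D/6-311+G(d,p) and 26.9 kcal/mol at ωB97M-V/def2-TZVP. Those figures can also be read as shifts from the method that produced the geometries. In electronic energy in the gas phase, the change from B3LYP-D3(BJ)/def2-SVP to M06-2X/6-311+G(d,p)//B3LYP-D3(BJ)/def2-SVP raises the barrier, counted from the reactant at its lowest located minimum, by 2.5 kcal/mol. Likewise, in electronic energy in the gas phase, the change from B3LYP-D3(BJ)/def2-SVP to ωB97X-D/6-311+G(d,p)//B3LYP-D3(BJ)/def2-SVP raises the barrier, counted from the reactant at its lowest located minimum, by 4.1 kcal/mol.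

Last, where does the step lead? The step ends with a reaction energy of 3.1 kcal/mol in electronic energy between the separate, relaxed molecules of the two sides at ωB97M-V/def2-TZVP//B3LYP-D3(BJ)/def2-SVP in the gas phase. The blind forecast of 2.0 kcal/mol for the reaction energy in electronic energy between the separate, relaxed molecules of the two sides at ωB97M-V/def2-TZVP//B3LYP-D3(BJ)/def2-SVP in the gas phase lies 1.1 kcal/mol under the calculated value and counts as a hit. The path gives a reaction energy of 4.0 kcal/mol in electronic energy between the minima at the two ends of the path at ωB97M-V/def2-TZVP//B3LYP-D3(BJ)/def2-SVP in the gas phase. Its companion is a reaction energy of 2.1 kcal/mol in electronic energy between the minima at the two ends of the path at B3LYP-D3(BJ)/def2-SVP in the gas phase.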